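How high is the barrier for this step? We turn to the board and write the step out in full: `[Rh+2:1]<-1<-2<-3<-4(<-[n:6]5cc6c(cc5-c5oc7ccccc7/c(=N/O)[cH:3]5)cc[nH]6)(<-[c]5(C)[c-]4([c]1([c]3(C)[c]25C)C)C)[O:2]C(=[O:5])C(C)(C)C>>[Rh+2:1]<-1<-2<-3<-45(<-[O:2]=C(C(C)(C)C)[OH:5])(<-[n:6]6c(cc7c(c6)[nH]cc7)-c6[c:3]5/c(=N\O)c5ccccc5o6)<-[c]5(C)[c]1(C)[c]4(C)[c-]3([c]25C)C`. Behind both energies and geometries stands OrbMol v2, which is a neural network potential. We begin by reading the metal. In the starting complex Rh1 bears pentamethylcyclopentadienyl and pivalate. The pivalate sits on Rh1 through O2 alone, and O5 is a free carbonyl oxygen pointing away from the metal. We also find a third ligand, held through N6, the nitrogen of a six-membered pyridine ring. That ring shares an edge with a five-membered ring whose nitrogen carries a hydrogen. The pyridine carbon beside N6 carries a six-membered ring containing an oxygen, and a benzene ring is fused to that ring. C3 belongs to the oxygen ring, bonded to H3, and its neighbouring carbon carries an oxime group.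

Now we compare the two sides of the board and look for what changes. As drawn, Rh1-C3 and H3-O5 form, and C3-H3 breaks. In the end structure, Rh1, N6, C3 and the carbons between them make a five-membered ring, and pivalic acid stays on the metal through O2. What happens here is a carbon-hydrogen cleavage at rhodium in which a bound carboxylate takes the hydrogen.

The drawing leaves several things open, and we ask them in turn. Where does C3 sit before anything happens? At the start C3 is within reach of Rh1, a contact that is not drawn. What is the total charge of the system we are treating? The whole is a cation with one charge, taken without a counterion. Does our count include the work of freeing O5 from the metal? Opening the carboxylate chelate comes before this step and is not in the barrier. This is a single step of the cycle, from a complex treated as formed.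

Next we follow the geometry. Rh1-C3 goes from 2.41 Å through 2.19 Å at the transition state to 2.07 Å. How far has H3 travelled when we reach the saddle point? At the start C3-H3 is 1.09 Å, at the transition state 1.32 Å. At the transition state H3-O5 is 1.31 Å, at the end 0.99 Å. Does H3 travel along a line between its partners? The angle C3-H3-O5 is 174° in the transition structure. Does the pivalate loosen its hold on the metal along the way? At the start Rh1-O2 is 2.06 Å, at the transition state 2.10 Å, at the end 2.17 Å. What happens to the bite of the new ring? At the saddle point the angle N6-Rh1-C3 is 77°, at the end 78°. Where does O2 stand relative to the incoming carbon? The angle O2-Rh1-C3 measures 96° in the transition structure.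

Now we come to the energies. OrbMol v2 imitates ωB97M-V/def2-TZVPD, and a small network taught at that level on like steps corrected its electronic energies. The electronic energies contain no zero-point energy, and a hydrogen moves in this step. Barriers start from the starting minimum, as gas-phase electronic energy. From that zero we face a climb of 6.3 kcal/mol to the saddle point. The barrier is that of one initial conformer. The step ends 5.0 kcal/mol below its start. The profile also carries a return barrier of 11.3 kcal/mol.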